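Which bonds have to be made and broken in `CC(=O)[C:9]#[N+:5][O-:8].C/[N:3]=[CH:7]/CC(F)F>>CC(=O)[C:9]1=[N:5][O:8][C@@H:7](CC(F)F)[N:3]1C`, with C9-N3 and O8-C7 as the new links, and what does this step tell me about a further one of its class?

The step drawn here, read from left to right, is a 1,3-dipolar cycloaddition of a nitrile oxide to an imine. The two bonds to be made are C9-N3, joining the carbon end of the nitrile oxide to the imine nitrogen, and O8-C7, joining the oxygen end of the nitrile oxide to the imine carbon. No drawn bond breaks outright. The nitrile oxide is a chain of three atoms, C9, N5 and O8: C9 is triply bonded to N5 and bears an acetyl group, N5 carries the formal positive charge, and O8 carries the formal negative charge. The imine has its double bond between N3 and C7; N3 bears a methyl group, and C7 bears one hydrogen and a difluoroethyl group. On the product side, N3-C7 drops to a single bond, and C9-N5 is drawn as a double bond. The product is one molecule with a five-membered ring of C9, N5, O8, C7 and N3, and it bears no formal charge. N3 is bonded to three carbons: C9, C7 and the methyl carbon. C7 is a stereocentre, drawn with one configuration, and carries O8, N3, the hydrogen and the difluoroethyl group.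

The two levels differ in how the energy is computed, not in the structures: the geometries are those of B3LYP-D3(BJ)/def2-SVP; reaction energies are differences between the separate, relaxed molecules of the two sides; the energies are electronic, in the gas phase. This step's reaction energy is -44.9 kcal/mol at B3LYP-D3(BJ)/def2-SVP and -38.2 kcal/mol at B3LYP-D3(BJ)/def2-TZVP; the shift is +6.7 kcal/mol. For this class (77 counted steps), the shift has a median of +5.4 kcal/mol, eight of ten from +4.2 kcal/mol to +6.8 kcal/mol; among those counted, this step lies inside that span. Given a further step of the class, add 5.4 kcal/mol to the value at B3LYP-D3(BJ)/def2-SVP, and the result estimates that step's reaction energy at B3LYP-D3(BJ)/def2-TZVP, allowing 1.4 kcal/mol, that span's farthest reach from its median; such a margin covers the move from one level to the other and says nothing of the error left at the second. Worked on this step, -44.9 kcal/mol plus 5.4 kcal/mol makes -39.5 kcal/mol; the value computed at B3LYP-D3(BJ)/def2-TZVP is -38.2 kcal/mol, a gap of 1.3 kcal/mol, inside the margin; without the median shift the two values lie 6.7 kcal/mol apart. With the geometries unchanged, a better level, ωB97M-V/def2-TZVP, gives this step a reaction energy of -48.9 kcal/mol.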